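Look at the two molecules before anything else. In `C[C-:3]=[N+:8]=[N:7]N` the carbon C3 carries a methyl group and a formal negative charge; its neighbour N8 carries the formal positive charge and is drawn with a double bond on either side. N7, at the other end, bears an amino group. The second molecule, `[NH3:2]`, is ammonia, and you need from it the nitrogen N2 and one of its hydrogens, H2.

What has to happen to reach `C/[CH:3]=[N:8]/[N:7](N)[NH2:2]`? Read the product atom by atom. C3 now holds the former H2, which means that C3-H2 forms. N7 now holds N2, which means that N7-N2 forms. The hydrogen has left its nitrogen, and N2-H2 breaks. In the drawing N7-N8 drops to a single bond, while the formal charges on C3 and N8 are gone. Ammonia has been added across the three-atom chain from C3 through N8 to N7, hydrogen at the carbon end, amino group at the nitrogen end.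

All of this takes place in the same step, through a saddle point that was located, like the minima on both sides of it, at B3LYP-D3(BJ)/def2-SVP. The other levels were then applied as single points to those structures.

Which questions are open? How high is the climb to this saddle point, and how far does the number differ between one level and another?

You need a convention before you can read any energy: barriers are counted from the separated molecules; unless something else is named they are given in electronic energy, in the gas phase, at B3LYP-D3(BJ)/def2-SVP. With that fixed, you can take in the four values side by side: the barrier in electronic energy above the separated molecules in the gas phase, always with the saddle point and the minima on both sides as optimised at B3LYP-D3(BJ)/def2-SVP, comes to 23.0 kcal/mol at B3LYP-D3(BJ)/def2-SVP, 26.5 kcal/mol at B3LYP/def2-SVP, 34.4 kcal/mol at M06-2X/def2-TZVP and 31.7 kcal/mol at ωB97M-V/def2-TZVP.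

Now turn to the differences, each taken against the level of the geometry, in the order of the names. Start with the level that shares its basis set with the geometry: set against B3LYP-D3(BJ)/def2-SVP, B3LYP/def2-SVP//B3LYP-D3(BJ)/def2-SVP raises the barrier, counted from the separated molecules, by 3.4 kcal/mol, both in electronic energy in the gas phase. Next on our board comes a level with another basis set: set against B3LYP-D3(BJ)/def2-SVP, M06-2X/def2-TZVP//B3LYP-D3(BJ)/def2-SVP raises the barrier, counted from the separated molecules, by 11.4 kcal/mol, both in electronic energy in the gas phase. And the one that remains? For this saddle point, set against B3LYP-D3(BJ)/def2-SVP, ωB97M-V/def2-TZVP//B3LYP-D3(BJ)/def2-SVP raises the barrier, counted from the separated molecules, by 8.7 kcal/mol, both in electronic energy in the gas phase.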